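The ring of atoms in which the bonds change comes from this reaction: `CC(=O)[C:4]#[N+:6][O-:7].COB(OC)[CH:8]=[CH2:1]>>COB(OC)[C@H:8]1[O:7][N:6]=[C:4](C(C)=O)[CH2:1]1`. At the transition state the reacting atoms form a ring of five atoms, running C4, N6, O7, C8, C1 and back to C4.

Which partner brings which atoms? The nitrile oxide `CC(=O)[C:4]#[N+:6][O-:7]` brings the chain C4, N6, O7, and the vinyl boronate `[CH2:1]=[CH:8]B(OC)OC` brings C8 and C1.

What is drawn on these atoms at the start? C4 carries the acetyl group and is joined to N6 by a triple bond. N6 bears a formal plus charge and is joined by a single bond to O7, the end of the chain, which bears a formal minus charge. C1 and C8 share a double bond. C1 is the methylene end of the vinyl group, and C8 carries one hydrogen and the boron with its two methoxy groups.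

Which new bonds close the ring? C4-C1 forms and O7-C8 forms, so the methylene end joins the acetyl-bearing carbon, and the boron-bearing carbon joins the oxygen.

What becomes of the bonds already there? C4-N6 drops to a double bond and C1-C8 drops to a single bond. N6-O7 is drawn single on both sides, and the drawn formal charges are gone from the product.

What stands at the end? The product `COB(OC)[C@@H:8]1[CH2:1][C:4](C(C)=O)=[N:6][O:7]1` is a five-membered ring with oxygen and nitrogen as neighbours. The acetyl group remains on C4, C1 is a methylene link between C4 and C8, and C8 holds oxygen, carbon, hydrogen and boron. The methoxy groups and the acetyl carbonyl take part in no bond change.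

How high is the barrier to this ring closure?

Each number in a solvent rests on single points at the gas-phase geometries, in electronic energy at B3LYP-D3(BJ)/def2-SVP, and is set against the gas phase; the barrier is counted from the complex of the two partners; up to 0.5 kcal/mol counts as about the same. The calculation finds a barrier of 13.4 kcal/mol in the gas phase for this step.

The conductor-like model lowers the barrier by 1.6 kcal/mol in acetonitrile and lowers it by 0.8 kcal/mol in toluene. SMD lowers the barrier by 1.8 kcal/mol in acetonitrile and lowers it by 0.8 kcal/mol in toluene. The conductor-like model and SMD lie within 0.5 kcal/mol of each other in the barrier, for each solvent.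

By charge is meant the IAO charge. The labelled atoms are C4, N6 and O7 of the nitrile oxide chain and C8 and C1 of the vinyl group, and at them C4-C1 and O7-C8 form, C4-N6 drops to a double bond and C1-C8 drops to a single bond. Signs aside, the labelled atoms bear 0.18 e less charge at the transition state than at the reactant end of the path. In every 100 steps computed alike whose labelled atoms bear over 0.10 e less charge, signs aside, at the transition state, acetonitrile in the conductor-like model lowers the barrier in 31, raises it in 33 and leaves it about the same in 36: this step belongs to the 31 with the lower barrier; in SMD acetonitrile lowers this step's barrier.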